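`C[CH:6]=[N+:2]=[N-:5].CCO[C:8](C)=[CH2:9]`

I begin with the ring in which the bonds change. Five atoms: C6, N2, N5, C8 and C9. Three of them come from one molecule, two from the other. I write the step down so that I can read it: `C[CH:6]=[N+:2]=[N-:5].CCO[C:8](C)=[CH2:9]>>CCO[C@:8]1(C)[N:5]=[N:2][C@@H:6](C)[CH2:9]1`.

Left of the arrow first. C6 carries a methyl group and one hydrogen. C6 is joined to N2, and N2 to N5. That chain of three atoms is one part of the ring. Now the other molecule. C8 and C9 are joined by a double bond. C8 carries a methyl group and an ethoxy group. C9 is a methylene end.

Now the right side of the arrow. C6 is bonded to C9. N5 is bonded to C8. So two bonds form: C6-C9 and N5-C8. C9-C8 drops to a single bond, and so does C6-N2. N2 and N5 stay in the ring, joined by a double bond. C8 ends up with four neighbours: N5, C9, the oxygen of the ethoxy group and the methyl carbon. C6 ends up with four as well: N2, C9, the methyl carbon and its hydrogen. Both are stereocentres in the product as drawn. Energies and distances are open.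

The step drawn here, read from left to right, is a 1,3-dipolar cycloaddition of a diazo compound to an alkene.

Next I fix what my numbers mean. Here the level is B3LYP-D3(BJ)/def2-SVP in the gas phase, energies are told in electronic energy and a barrier is measured from the complex of the two partners, save where something else is named. Bond orders are Wiberg bond orders in the IAO basis. Along the path the bonds change in one stage.

I watch C6 against C9 and N5 against C8. In the calculation, the point at 26% of the stretch of the path in which the bonds change has an electronic energy at B3LYP-D3(BJ)/def2-SVP in the gas phase of 18.9 kcal/mol above the complex of the two partners, with 2.30 Å for C6-C9 (bond order 0.25), 2.46 Å for N5-C8 (0.18).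

Where does the transition state lie? By the calculation, the transition state is reached at 32% of the stretch of the path in which the bonds change. How high does it stand? The climb comes out as a 19.5 kcal/mol barrier above the complex of the two partners, in electronic energy at B3LYP-D3(BJ)/def2-SVP in the gas phase. Beside it stands a 21.6 kcal/mol barrier above the complex of the two partners, in electronic energy at ωB97M-V/def2-TZVP//B3LYP-D3(BJ)/def2-SVP in the gas phase. How far have the forming bonds changed there? At the transition state the two forming bonds stand, on average, at 31% of their change in bond order; under 40% counts as early and over 60% as late, so it is early; the per cent of the stretch measures something else, the place on the way.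

I return to C6-C9 and N5-C8 on the other side of the transition state. On the computed path, the point at 77% of the stretch of the path in which the bonds change has an electronic energy at B3LYP-D3(BJ)/def2-SVP in the gas phase of 9.0 kcal/mol below the complex of the two partners, with 1.65 Å for C6-C9 (bond order 0.93), 1.97 Å for N5-C8 (0.66). The point at 77% of that stretch is not the path's end: its energy stands 19.9 kcal/mol above the minimum at the product end of the path. For the whole step the calculation gives a -28.9 kcal/mol reaction energy between the minima at the two ends of the path, in electronic energy at B3LYP-D3(BJ)/def2-SVP in the gas phase. For steps of this kind the more reliable ωB97M-V/def2-TZVP puts the reaction energy about 8 kcal/mol lower than B3LYP-D3(BJ)/def2-SVP does, which would make it about -37 kcal/mol for this step.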